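`O=[S:6]1(=O)[CH2:1][C:9](C(F)F)=[CH:8][C@H:2]1c1ccccc1`

Look at the five-membered ring as drawn and ask what sits on each atom. S6 carries its two oxygens and is bonded to C1 and C2. C1 is a bare methylene, while C2 bears a phenyl ring and one hydrogen. Next to C1 stands C9 with a difluoromethyl group, and C9 is double-bonded to C8, which links back to C2. You now have the whole ring. Here is the step: `O=[S:6]1(=O)[CH2:1][C:9](C(F)F)=[CH:8][C@H:2]1c1ccccc1>>O=[S:6]=O.FC(F)[C:9](=[CH2:1])/[CH:8]=[CH:2]\c1ccccc1`. As drawn, from left to right, this step is a cheletropic loss of sulfur dioxide from a 3-sulfolene to a diene.

You can read the changes off the drawing. C1-S6 and C2-S6 break. C1-C9 rises to a double bond, C8-C2 rises to a double bond, and C9-C8 drops to a single bond.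

What should you make of the two carbons that let go of S6? From the structures one would expect the phenyl ring to stabilise a developing centre at C2, and C1 should get no such help. The forecaster reasoned that C2-S6 would stretch first and be largely broken before C1-S6 followed. The second cleavage should then run along a flat descending stretch, so the path would show two stages through a single transition state. The forecaster argued that both carbon-sulfur bonds would have to break before the stabilisation of the diene was realised, and it reasoned that this cost would fix the barrier. The forecaster concluded that the transition state would be central, with the product side lying higher in energy and the first bond nearly broken at the saddle.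

Now follow the path itself. The level is B3LYP-D3(BJ)/def2-SVP in the gas phase and the energies are given in electronic energy, unless something else is named; a barrier is counted from the minimum at the reactant end of the path. By bond order is meant the Wiberg bond order in the IAO basis. Keep your eye on C1-S6 and C2-S6. 26% into the stretch of the path in which the bonds change, the electronic energy at B3LYP-D3(BJ)/def2-SVP in the gas phase stands at 12.5 kcal/mol above the minimum at the reactant end of the path; C1-S6 is 1.92 Å long (bond order 0.67), C2-S6 is 2.21 Å long (0.47).

Where does the transition state lie? The transition state comes at 54% of the stretch of the path in which the bonds change. And how high is that pass? The calculation gives a barrier of 18.6 kcal/mol in electronic energy above the minimum at the reactant end of the path at B3LYP-D3(BJ)/def2-SVP in the gas phase. Beside it stands a barrier of 34.0 kcal/mol in electronic energy above the minimum at the reactant end of the path at ωB97M-V/def2-TZVP//B3LYP-D3(BJ)/def2-SVP in the gas phase. The blind forecast of 30.0 kcal/mol for the barrier in electronic energy above the minimum at the reactant end of the path at B3LYP-D3(BJ)/def2-SVP in the gas phase was 11.4 kcal/mol too high. As to position, the blind forecast that the transition state would be central holds: judged by how far the bond changes have come, the transition state is central. The forecast that the path would run in two stages does not hold: the path runs in one stage. Concerning the sequence, the forecast that C2-S6 would change before C1-S6 along the path has the numbers leaning in its favour: they put C2-S6 ahead, though not by enough on every measure for a firm call.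

Go back to the saddle point and read C1-S6 and C2-S6 once more. 54% into the stretch of the path in which the bonds change, the electronic energy at B3LYP-D3(BJ)/def2-SVP in the gas phase stands at 18.6 kcal/mol above the minimum at the reactant end of the path; C1-S6 is 2.20 Å long (bond order 0.41), C2-S6 is 2.53 Å long (0.23).

At 54% of that stretch the path is not yet at its end: the energy there lies 15.4 kcal/mol above the minimum at the product end of the path. The calculation finds a reaction energy in electronic energy between the minima at the two ends of the path at B3LYP-D3(BJ)/def2-SVP in the gas phase that comes to 3.2 kcal/mol. This step's reaction energy is better taken from ωB97M-V/def2-TZVP, which on the same geometries gives +14.7 kcal/mol.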